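The step turns on the bonds around one alkyne carbon: `[Au+:1]<-1(<-[P:3](C2CCCCC2)(C2CCCCC2)C2CCCCC2)<-[C:5](c2c3c([nH]c4c3cccc4NC)cnc2[NH2:2])#[C:4]1C>>[Au:1](<-[P:3](C1CCCCC1)(C1CCCCC1)C1CCCCC1)[C:5]1=[C:4]([NH2+:2]c2ncc3c(c4c([nH]3)c(NC)ccc4)c12)C`. As the drawing has it, C4-N2 forms while Au1-C4 breaks. The step is the closure of a five-membered ring by a neighbouring heteroatom on a gold-bound alkyne. In the starting complex Au1 holds tricyclohexylphosphine, and the same gold holds the alkyne side-on through C4 and C5. Both energies and geometries were obtained with a neural network potential named OrbMol v2. On the alkyne, C4 carries a methyl group and C5 sits on a pyridine ring, while N2 is an amino group on the neighbouring ring carbon. That pyridine is fused to an indole unit with a methylamino group on its benzene ring. The new ring holds N2, C4, C5 and the pyridine carbons between them. In the end drawing, gold sits on C5 alone among the ring atoms, and N2 is an ammonium centre inside the new ring. The system is a singly charged cation, treated without a counterion.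

The drawing leaves the path open. How far has N2 come at the transition state? Does Au1 leave C4 in step with that approach, and does it settle onto C5 as it goes? What becomes of the alkyne, and of the P3-Au1-C5 angle?

C4-N2 passes from 2.24 Å in the transition state to 1.51 Å in the product form. At the saddle point Au1-C4 comes to 2.78 Å; it is 2.30 Å in the reactant form and 3.03 Å in the product form. In the reactant form Au1-C5 is 2.33 Å, at the transition state 2.12 Å, in the product form 2.07 Å. C5-C4 goes from 1.22 Å in the reactant form to 1.26 Å at the saddle and to 1.34 Å in the product form. The angle Au1-C5-C4 reads 108° at the saddle, against 73° in the reactant form and 124° in the product form. The angle P3-Au1-C5 moves from 166° at the saddle to 176° in the product form.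

OrbMol v2 imitates ωB97M-V/def2-TZVPD, and a small network trained at this level on like steps corrected the electronic energies. What does the passage cost, and where does the end lie against the start? Numbers mean gas-phase electronic energy, measured from the first minimum, where nothing else is named. The step costs a barrier that comes to 21.6 kcal/mol in electronic energy. One starting conformer underlies the barrier. The second minimum sits 1.3 kcal/mol below the first in electronic energy. The electronic energies hold no zero-point energy. The same passage carries 22.4 kcal/mol as the free energy of activation at 298 K and one atmosphere (low modes after Grimme). The thermal terms were taken from the uncorrected potential. In free energy at 298 K the end lies at 2.4 kcal/mol against the start. Only this step of the cycle was computed.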